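The forecaster could see the drawn structures, the bonds that change, the level, the medium and what was being asked. It could not see a single length, bond order or energy from the calculation. The reaction on the table is `COc1cccc([C:2]2=[C:9](C#N)[C@H:8]3O[C@@H:3]2[CH:1]=[CH:7]3)c1>>COc1cccc(-[c:2]2[c:9](C#N)[cH:8]o[cH:3]2)c1.[CH:7]#[CH:1]`. As drawn, from left to right, this step is a retro-Diels-Alder loss of an alkyne from a 7-oxanorbornadiene to a furan.

Reading the drawing takes a minute and costs nothing. The reactant is a bicycle with an oxygen bridge between C3 and C8. C2 carries the methoxyphenyl group and C9 carries the cyano group, and these two carbons share a double bond. C1 and C7 share the other double bond of the bicycle, with C1 tied to C3 and C7 tied to C8. Two bonds break, C8-C7 and C3-C1, and that releases C1 and C7 as the alkyne. C2, C3, C8, C9 and the oxygen make up the furan ring. Going across the arrow, C8-C9 and C2-C3 each gain double-bond character, C1-C7 rises to a triple bond, and C9-C2 drops to a single bond.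

The forecaster reasoned that both bonds would break in one pericyclic event, with no intermediate on the way. It expected the furan ring to pay back only once both bonds had lengthened. The forecaster judged that shedding a plain alkyne would be harder than shedding a more activated fragment. The forecaster guessed a free-energy barrier from that reasoning. The forecaster thought that the aryl group on C2 would help C3-C1 to lengthen. The cyano group on C9 should do the same for C8-C7. The forecaster guessed a length for each of these two bonds at the transition state. The forecaster pictured that transition state in the middle of the path. That position should come from a balance between the gain at the end and the stretching of two bonds before any payback.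

Now to the optimised geometries, starting with the molecule before anything has happened. The reactant has a C8-C7 distance of 1.55 Å at the reactant end of the path and a C3-C1 distance of 1.55 Å. At the top of the pass, the calculation has a C8-C7 distance of 2.15 Å at the transition state; the forecast of 2.17 Å for C8-C7 is 0.02 Å longer than the calculated value and counts as a hit. The partner bond on the other side of the ring comes out with a C3-C1 distance of 2.18 Å. The forecast of 2.22 Å for C3-C1 is 0.04 Å longer than the calculated value and counts as a hit. C8-C7 at the transition state, 2.15 Å, and C3-C1, 2.18 Å, are about the same.

A distance alone tells a chemist only part of what is going on in the bonds. By bond order is meant the Wiberg bond order in the IAO basis, by charge the IAO charge, at B3LYP-D3(BJ)/def2-SVP. The two bonds on their way to breaking stand at a C8-C7 bond order of 0.39 at the transition state and a C3-C1 bond order of 0.37. The ring of C2, C3, C8, C9 and the oxygen has a C8-C9 bond order of 1.25, a C2-C3 bond order of 1.28 and a C9-C2 bond order of 1.37. The carbon pair on its way out shows a C1-C7 bond order of 2.50.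

How far has each breaking bond come at this point? C8-C7 has covered 60% of the way to its product bond order, and C3-C1 has covered 62% of the way to its product bond order. The two breaking bonds have made 61% of their change in bond order on average. C3-C1 and C8-C7 are about equally far along at the transition state, and the calculation assigns the step a synchronicity of 0.99 at the transition state. Along the path the bonds change in one stage. On where the transition state lies along the path, the blind forecast that the transition state would be central does not hold: the transition state is late.

What remains is the price of the whole operation. The level is ωB97M-V/def2-TZVP//B3LYP-D3(BJ)/def2-SVP in the gas phase and the energies are given in free energy (harmonic, 1 atm), unless something else is named; a barrier is counted from the minimum at the reactant end of the path. For the step from end to end, the calculation puts a reaction energy of 8.6 kcal/mol in free energy (harmonic, 1 atm) between the minima at the two ends of the path at ωB97M-V/def2-TZVP//B3LYP-D3(BJ)/def2-SVP in the gas phase.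

Next come the surroundings, tried with two continuum models. Going from the gas phase to the SMD (solvation model based on density) continuum model of acetonitrile at B3LYP-D3(BJ)/def2-SVP, in electronic energy, raises the barrier, counted from the reactant at its lowest located minimum, by 1.2 kcal/mol. Going from the gas phase to the SMD (solvation model based on density) continuum model of toluene at B3LYP-D3(BJ)/def2-SVP, in electronic energy, raises the barrier, counted from the reactant at its lowest located minimum, by 1.6 kcal/mol.

Last comes the climb itself, across the methods tried. On the geometries optimised at B3LYP-D3(BJ)/def2-SVP, the saddle point's and those of the minima on both sides, the barrier in free energy (harmonic, 1 atm) above the minimum at the reactant end of the path in the gas phase comes to 35.9 kcal/mol at B3LYP-D3(BJ)/def2-SVP, 38.4 kcal/mol at B3LYP/6-31G(d), 34.3 kcal/mol at B3LYP-D3(BJ)/def2-TZVP, 39.3 kcal/mol at M06-2X/6-31G(d) and 39.6 kcal/mol at ωB97M-V/def2-TZVP. The blind forecast of 30.0 kcal/mol for the barrier in free energy (harmonic, 1 atm) above the minimum at the reactant end of the path at ωB97M-V/def2-TZVP//B3LYP-D3(BJ)/def2-SVP in the gas phase lies 9.6 kcal/mol under the calculated value.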